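`CC(=O)/[CH:7]=[CH:4]/[O:6][CH2:1]/[CH:2]=[CH:9]/C`

Two bonds carry this rearrangement: C7-C9 forms and O6-C1 breaks. The starting material is `CC(=O)/[CH:7]=[CH:4]/[O:6][CH2:1]/[CH:2]=[CH:9]/C`, an ether in which O6 links two unsaturated fragments. On one side O6 is bonded to C4, and C4 is doubly bonded to C7, which bears an acetyl group. On the other side O6 is bonded to the methylene carbon C1, C1 is bonded to C2, and C2 is doubly bonded to C9, which bears a methyl group. The product is `CC(=O)[C@H:7]([C@H:9](C)[CH:2]=[CH2:1])[CH:4]=[O:6]`. In it C7 and C9 are joined, each of them is a stereocentre, and O6 is attached to C4 alone.

The remaining four bonds of the chain adjust to this exchange. C4-O6 rises to a double bond, giving an aldehyde. C1-C2 rises to a double bond, giving a terminal vinyl group. C7-C4 drops to a single bond, and C2-C9 drops to a single bond. The six reacting atoms run in the sequence C7, C4, O6, C1, C2, C9, so the new bond closes them into a ring of six atoms at the transition state; the optimised saddle point has this ring in a boat shape, with the acetyl carbonyl group s-cis to the C7-C4 bond.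

The drawn structures leave several things open. Where do the atoms of the two main bonds stand at the start of the stretch in which the bonds change, and what is the energy there? How high is the barrier? Where along that stretch does the transition state lie? Do the cleavage at O6 and the bond formation at C7 go side by side, or one after the other? Does the path run in one piece?

Any answer needs conventions. For the energies, the level is B3LYP-D3(BJ)/def2-SVP in the gas phase and the energies are given in electronic energy, unless something else is named; a barrier is counted from the minimum at the reactant end of the path. For the bonding, bond orders are Wiberg bond orders in the IAO basis and charges are IAO charges.

The place to begin is the reactant end of the stretch, where the things to look at are the distance between C7 and C9 and the state of the ether bond. In the calculation, 1% into the stretch of the path in which the bonds change, the electronic energy at B3LYP-D3(BJ)/def2-SVP in the gas phase stands at 17.8 kcal/mol above the minimum at the reactant end of the path; C7-C9 is 2.74 Å long (bond order 0.03), O6-C1 is 1.50 Å long (0.85).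

Next comes the top of the profile. The computed path has a barrier in electronic energy above the minimum at the reactant end of the path at B3LYP-D3(BJ)/def2-SVP in the gas phase that comes to 29.9 kcal/mol. A single-point energy on the same geometries gives a barrier in electronic energy above the minimum at the reactant end of the path at ωB97M-V/def2-TZVP//B3LYP-D3(BJ)/def2-SVP in the gas phase that comes to 36.0 kcal/mol. As for the location of this maximum, the transition state lies at 42% of the stretch of the path in which the bonds change. By another measure, judged by how far the bond changes have come, the transition state is central.

The question of sequence is taken up with the two main bonds side by side. At the saddle point itself, at the transition state, C7-C9 is less advanced than O6-C1. Over the whole course, along the path O6-C1 changes before C7-C9. Regarding the form of the profile, the path runs in one stage.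

What remains is the product end, where the same two distances are to be read again, now with C7 and C9 as bonding partners and with O6 and C1 apart. There, 96% into the stretch of the path in which the bonds change, the electronic energy at B3LYP-D3(BJ)/def2-SVP in the gas phase stands at 10.5 kcal/mol above the minimum at the reactant end of the path; C7-C9 is 1.78 Å long (bond order 0.82), O6-C1 is 2.53 Å long (0.02).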